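`Fc1ccc([N:8]=[N+:6]=[N-:7])cc1.COC(=O)OC[C:4]#[CH:3]`

Start with the bonds you have to make: N8-C4 and N7-C3. Those two bonds form, and in the drawing no bond breaks. Here is the reaction, with the reacting atoms labelled: `Fc1ccc([N:8]=[N+:6]=[N-:7])cc1.COC(=O)OC[C:4]#[CH:3]>>COC(=O)OC[c:4]1[n:8](-c2ccc(F)cc2)[n:6][n:7][cH:3]1`. As drawn, from left to right, this step is a 1,3-dipolar cycloaddition of an azide to an alkyne.

Read the labels with me. On the azide, N8 is the nitrogen that carries the fluorinated benzene ring, N6 is the central nitrogen with the formal positive charge, and N7 is the terminal nitrogen with the formal negative charge. On the alkyne, C3 is the terminal carbon, the one that keeps its hydrogen, and C4 is the inner carbon, which carries the methylene group of the methyl carbonate side chain.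

Now look at the right-hand side of the arrow. The azide brings three nitrogens in a row, and the alkyne brings two carbons. The drawn product holds a five-membered ring of three nitrogens and two carbons. In that ring N8 is bonded to C4, N7 is bonded to C3, N6 stays bonded to N7, and C4 stays bonded to C3. You can also see that the two substituents stand on neighbouring ring atoms, C4 and N8. The fluorine and the carbonate group take part in no bond change as drawn.

That is all the drawing can tell you; the energies and distances have to come from the calculation. Two conventions come with them. What follows is electronic energy at B3LYP-D3(BJ)/def2-SVP in the gas phase, with each barrier counted from the complex of the two partners, wherever nothing else is named. Bond orders are Wiberg bond orders in the IAO basis.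

Put your finger on N8 and C4, then on N7 and C3. Once 26% of the stretch of the path in which the bonds change lies behind, the electronic energy at B3LYP-D3(BJ)/def2-SVP in the gas phase has come to 20.1 kcal/mol above the complex of the two partners; N8-C4 measures 2.27 Å (bond order 0.21), N7-C3 measures 2.16 Å (0.28).

Where does the transition state lie? The transition state comes at 29% of the stretch of the path in which the bonds change.

How high is the barrier there? You are looking at a 20.3 kcal/mol barrier in electronic energy above the complex of the two partners at B3LYP-D3(BJ)/def2-SVP in the gas phase, and beside it a 24.6 kcal/mol barrier in electronic energy above the complex of the two partners at ωB97M-V/def2-TZVP//B3LYP-D3(BJ)/def2-SVP in the gas phase.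

Is this transition state early or late? Judged by how far the bond changes have come at the transition state, 22% on average (under 40% early, over 60% late), the transition state is early; the per cent of the stretch says where it lies on the way, which is another measure. The path has a single stage.

Stay with the four atoms you started from: N8 and C4, N7 and C3. Once 100% of the stretch of the path in which the bonds change lies behind, the electronic energy at B3LYP-D3(BJ)/def2-SVP in the gas phase has come to 53.5 kcal/mol below the complex of the two partners; N8-C4 measures 1.45 Å (bond order 1.16), N7-C3 measures 1.38 Å (1.29). At 100% of that stretch the path is not yet at its end: the energy there lies 10.0 kcal/mol above the minimum at the product end of the path. The calculation gives a reaction energy of -63.5 kcal/mol in electronic energy between the minima at the two ends of the path at B3LYP-D3(BJ)/def2-SVP in the gas phase.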